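`COC(OC)[C:9]1=[CH:8][C:1](=O)[CH2:4]1`

A: One bond has to break, C1-C4, and none forms between atoms that were apart. The step as drawn is `COC(OC)[C:9]1=[CH:8][C:1](=O)[CH2:4]1>>COC(OC)[C:9]([CH:8]=[C:1]=O)=[CH2:4]`.

B: What happens to the bonds that stay in place?

A: C1-C8 rises to a double bond, C9-C4 rises to a double bond, and C8-C9 drops to a single bond. The reactant is drawn with a four-membered ring. The carbon bearing the two methoxy groups stays on C9, the oxygen stays on C1, and C4 ends as a methylene end.

A: The step drawn here, read from left to right, is an electrocyclic ring opening of a cyclobutenone to a vinylketene.

B: Then how high is the climb? And when we say "the barrier", which number do we mean? Is it one figure for this saddle point, or several? Where do we count from, and in which kind of energy?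

A: We have to fix the convention first: unless something else is named, an energy here is an electronic energy at ωB97M-V/def2-TZVP on geometries from B3LYP-D3(BJ)/def2-SVP in the gas phase, and a barrier is counted from the reactant at its lowest located minimum. On that footing, the ring opening has a 27.7 kcal/mol barrier in electronic energy above the reactant at its lowest located minimum at ωB97M-V/def2-TZVP//B3LYP-D3(BJ)/def2-SVP in the gas phase.

B: That is the bare electronic energy. What do we get once the vibrations enter through their zero-point term?

A: The same saddle point then stands at a 26.0 kcal/mol barrier in electronic energy with zero-point energy above the reactant at its lowest located minimum at ωB97M-V/def2-TZVP//B3LYP-D3(BJ)/def2-SVP in the gas phase.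

B: And the next kind along, the enthalpy?

A: Here the ring opening carries a 26.0 kcal/mol barrier in enthalpy above the reactant at its lowest located minimum at ωB97M-V/def2-TZVP//B3LYP-D3(BJ)/def2-SVP in the gas phase.

B: Now the free energy, with every vibration treated as harmonic.

A: The calculation places the saddle point at a 25.8 kcal/mol barrier in free energy (harmonic, 1 atm) above the reactant at its lowest located minimum at ωB97M-V/def2-TZVP//B3LYP-D3(BJ)/def2-SVP in the gas phase.

B: What about the soft vibrations? How are they handled in the treatment of low modes after Grimme?

A: That treatment gives each vibration an entropy between that of a harmonic oscillator and that of a free rotor, the softer the vibration the closer to the rotor, while zero-point energy and enthalpy stay harmonic. Applied to this step, it gives a 26.0 kcal/mol barrier in free energy (low modes after Grimme, 1 atm) above the reactant at its lowest located minimum at ωB97M-V/def2-TZVP//B3LYP-D3(BJ)/def2-SVP in the gas phase.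

B: One choice remains, the standard state. Where does the saddle point stand on the molar scale?

A: With harmonic vibrations, the ring opening has a 25.8 kcal/mol barrier in free energy (harmonic, 1 M) above the reactant at its lowest located minimum at ωB97M-V/def2-TZVP//B3LYP-D3(BJ)/def2-SVP in the gas phase. With the low modes after Grimme, it has a 26.0 kcal/mol barrier in free energy (low modes after Grimme, 1 M) above the reactant at its lowest located minimum at ωB97M-V/def2-TZVP//B3LYP-D3(BJ)/def2-SVP in the gas phase.

B: And where does the step lead, once the vinylketene has formed?

A: The step shows a reaction energy of -2.6 kcal/mol in electronic energy between the minima at the two ends of the path at ωB97M-V/def2-TZVP//B3LYP-D3(BJ)/def2-SVP in the gas phase. It also shows a reaction energy of -5.0 kcal/mol in electronic energy between the minima at the two ends of the path at B3LYP-D3(BJ)/def2-SVP in the gas phase.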